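The forecaster reasoned from `[CH2:9]=[O+:2][O-:8].Clc1ccccc1C[OH:3]>>Clc1ccccc1C[O:3][CH2:9][O:2][OH:8]` that the terminal carbon C9 would be very electron-poor and that the terminal oxygen O8 would be a good proton acceptor. As drawn, from left to right, this step is a gas-phase addition of the O-H bond of a single water or alcohol molecule across a carbonyl oxide. Partner A is `[CH2:9]=[O+:2][O-:8]`, which bears O2, O8 and C9, and partner B is `[OH:3]Cc1ccccc1Cl`, which bears O3 and H3. In partner A, C9 carries two hydrogens and a double bond to O2, which bears a formal positive charge, and O2 is joined by a single bond to O8, which bears a formal negative charge. In partner B, the hydroxyl oxygen O3 stands on a methylene carbon, and that carbon is joined to a benzene ring with a chlorine on the neighbouring ring position. None of the bonds of the ring changes. In the product, O3 is bonded to C9, C9 to O2, O2 to O8 and O8 to the former H3, and neither formal charge remains. C9 ends with two oxygens attached, O2 and O3, and keeps its two hydrogens. Two bonds form and one breaks: C9-O3 and O8-H3 form, and O3-H3 breaks. In the same step, C9-O2 drops to a single bond.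

The forecaster pictured a cyclic motion in which O3 would attack C9 while H3 would migrate to O8. It reasoned that the two new bonds would help each other. Partial transfer of H3 to O8 should make O3 more nucleophilic, and partial attack at C9 should make O8 more basic. The forecaster expected a strongly exothermic step that would need little electronic activation. The transition state should therefore lie early, and it should look more like an encounter complex of the two molecules than like the product. The forecaster inferred that O3-H3 would be only slightly stretched at the saddle point and that O8-H3 would still be long. The forecaster judged that the free-energy barrier would come mainly from the entropy cost of bringing two molecules together and would owe less to electronic reorganization.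

How high is the climb, and how far down does the product lie? The level is PBE0-D3(BJ)/def2-TZVP//B3LYP-D3(BJ)/def2-SVP in the gas phase and the energies are given in free energy (low modes after Grimme, 1 atm), unless something else is named; a barrier is counted from the separated molecules. For the step as a whole the calculation gives a -37.5 kcal/mol reaction energy in free energy (low modes after Grimme, 1 atm) between the separate, relaxed molecules of the two sides at PBE0-D3(BJ)/def2-TZVP//B3LYP-D3(BJ)/def2-SVP in the gas phase. With the saddle point and the minima on both sides kept as optimised at B3LYP-D3(BJ)/def2-SVP, the barrier in free energy (low modes after Grimme, 1 atm) above the separated molecules in the gas phase comes to 3.6 kcal/mol at B3LYP-D3(BJ)/def2-SVP, 3.9 kcal/mol at B3LYP-D3(BJ)/6-31G(d), 4.0 kcal/mol at M06-2X/6-31G(d), 7.6 kcal/mol at M06-2X/def2-TZVP and 8.1 kcal/mol at PBE0-D3(BJ)/def2-TZVP. The blind forecast of 11.0 kcal/mol for the barrier in free energy (low modes after Grimme, 1 atm) above the separated molecules at PBE0-D3(BJ)/def2-TZVP//B3LYP-D3(BJ)/def2-SVP in the gas phase was 2.9 kcal/mol too high.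

The transition state can also be taken apart into its two partners. The electronic distortion energy of partner A at B3LYP-D3(BJ)/def2-SVP in the gas phase, 12.5 kcal/mol, is larger than that of partner B, 7.1 kcal/mol. Against this distortion stands an electronic interaction energy of -29.9 kcal/mol between the two distorted partners at the transition state at B3LYP-D3(BJ)/def2-SVP in the gas phase.

The path has a single stage. Its saddle point can be read bond by bond. The optimised structure has C9-O3 measuring 2.02 Å at the transition state. Beside it stands C9-O3 measuring 1.40 Å at the product end of the path. For the hydroxyl bond, the calculation has O3-H3 measuring 0.99 Å at the reactant end of the path and O3-H3 measuring 1.06 Å at the transition state. The forecast of 1.03 Å for O3-H3 was 0.03 Å too short, which counts as a hit. On the receiving oxygen, the path shows O8-H3 measuring 1.49 Å and O8-H3 measuring 0.98 Å at the product end of the path. The blind forecast of 1.55 Å for O8-H3 at the transition state was 0.06 Å too long, which counts as a hit.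

Bond orders are Wiberg bond orders in the IAO basis and charges are IAO charges, at B3LYP-D3(BJ)/def2-SVP. How far have the bonds come at the saddle point? The structure carries a C9-O3 bond order of 0.33 at the transition state, an O8-H3 bond order of 0.26 and an O3-H3 bond order of 0.62. The bond drawn double in partner A has a C9-O2 bond order of 1.45. C9-O3 has covered 33% of the way to its product bond order, O8-H3 has covered 19% of the way to its product bond order, and O3-H3 has covered 17% of the way to its product bond order. At the transition state, O3-H3 is less advanced than C9-O3, and at the transition state, O8-H3 and O3-H3 are about equally far along. The three forming and breaking bonds have made 23% of their change in bond order on average at the transition state. The blind forecast that the transition state would be early holds: the saddle point is early.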